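`COc1ccc(-[c:1]2[n:3][n:7](C)[c:5](=O)[o:6]2)cc1`

The bonds to look at are C1-O6 and N7-C5 in `COc1ccc(-[c:1]2[n:3][n:7](C)[c:5](=O)[o:6]2)cc1>>COc1ccc([C:1]#[N+:3][N-:7]C)cc1.O=[C:5]=[O:6]`. As drawn, from left to right, this step is a loss of carbon dioxide from a 1,3,4-oxadiazol-2(3H)-one to a nitrile imine. Both of those bonds have to break, and no pair of atoms that stand apart on the left is joined on the right. The left side is one molecule, built on a five-membered ring. Going round that ring, C1 is bonded to N3, N3 to N7, N7 to C5, C5 to O6, and O6 back to C1. C1 carries a para-methoxyphenyl group, N7 carries a methyl group, and C5 carries an unlabelled carbonyl oxygen outside the ring. N3 and O6 carry nothing beyond their ring neighbours. The right side has two molecules. One is an open chain: the para-methoxyphenyl group on C1, a triple bond from C1 to N3, a single bond from N3 to N7, and the methyl group on N7. It has a formal plus charge on N3 and a formal minus charge on N7, and the left side has no formal charges. The other molecule is carbon dioxide, in which C5 is double-bonded to O6 and to the carbonyl oxygen it carried in the ring. C5-O6 rises to a double bond. With C1-O6 gone, C1 has two neighbours, the aryl carbon and N3. With N7-C5 gone, N7 has two neighbours, N3 and the methyl carbon. By reaction energy is meant the difference between the separate, relaxed molecules of the two sides; the comparison is of electronic energies in the gas phase; the two levels differ in how the energy is computed, not in the structures: the geometries are those of B3LYP-D3(BJ)/def2-SVP. This step's reaction energy is 52.0 kcal/mol at M06-2X/def2-TZVP and 53.5 kcal/mol at ωB97M-V/def2-TZVP; the shift is +1.5 kcal/mol. In this class, with 111 steps counted, shifts run from +1.6 kcal/mol to +3.8 kcal/mol in eight cases of ten, with a median of +2.5 kcal/mol; this step, one of those counted, lies under that span. On a further step of the class, add 2.5 kcal/mol to its reaction energy at M06-2X/def2-TZVP to estimate the one at ωB97M-V/def2-TZVP, allowing 1.3 kcal/mol (how far that span reaches from its median); the margin tells how well the one level can stand in for the other in this class, not how accurate either is. Worked on this step, 52.0 kcal/mol plus 2.5 kcal/mol makes 54.5 kcal/mol, against 53.5 kcal/mol at ωB97M-V/def2-TZVP; the difference, 1.0 kcal/mol, is inside the margin; since the margin is the span's longer side, a step beyond the end nearer the median can still lie inside it.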